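Which bonds have to be made and broken when these two molecules react, in `CC(C)[C:9](C)=[C:4]=O.COC(=O)[CH:2]=[O:3]>>COC(=O)[C@@H:2]1[C@:9](C)(C(C)C)[C:4](=O)[O:3]1`?

The step drawn here, read from left to right, is a [2+2] cycloaddition of a ketene with a carbonyl compound to a beta-lactone.

Two bonds have to be made: C9-C2 and C4-O3. Two further bonds change their order: C9-C4 drops to a single bond, and C2-O3 drops to a single bond. No bond is lost outright, and every atom of both molecules ends up in one product.

Now let us look at each molecule in turn, so that you can find those atoms in the drawing. The ketene `C[C:9](=[C:4]=O)C(C)C` holds a chain of three atoms, C9, C4 and an unlabelled oxygen, joined by two double bonds. C4 is the middle atom of that chain, and it bears nothing beyond C9 and that oxygen. C9 is the end carbon of the chain, and it bears a methyl group and an isopropyl group. The double bond from C4 to the unlabelled oxygen is drawn the same on both sides of the arrow.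

The other molecule, `COC(=O)[CH:2]=[O:3]`, is a small aldehyde. Its carbon C2 bears one hydrogen and a methyl ester group, and it is double-bonded to O3. None of the ester atoms carries a label, and that group is drawn unchanged in the product.

What is new in the product `COC(=O)[C@H:2]1[O:3][C:4](=O)[C@@:9]1(C)C(C)C` is a four-membered ring of C2, C9, C4 and O3. C9 now bears its methyl and isopropyl groups along with two ring bonds, C2 bears its hydrogen and ester group, and C4 is the carbonyl carbon of the lactone. C2 and C9 are both stereocentres, with the configurations as drawn.

Counted from the separated molecules; in this class two molecules meet at the saddle point; all at B3LYP-D3(BJ)/def2-SVP in the gas phase, the geometries and harmonic frequencies too. The energy that vibrations keep at absolute zero, the zero-point energy, differs between starting point and saddle point: that difference is added. The barrier goes from 18.4 kcal/mol in electronic energy to 19.8 kcal/mol with zero-point energy: by +1.4 kcal/mol. 380 reactions of the class are counted: their median correction is +1.6 kcal/mol, and four of five run from +1.2 kcal/mol to +1.9 kcal/mol. What to try on a further reaction of the class: add 1.6 kcal/mol, allow a margin of 0.4 kcal/mol; at least four cases in five stayed inside that. Here: 20.0 kcal/mol by the sum, 19.8 kcal/mol by the calculation: 0.2 kcal/mol apart, inside the margin.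

How often such an estimate holds was counted on some computed cases of the class; for further cases it may hold less often.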